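The bonds at stake in `Fc1cc(F)cc([C:6]2=[CH:4][C@@H:1]3O[C@H:3]2[CH:9]=[CH:2]3)c1>>Fc1cc(F)cc([C:6]#[CH:4])c1.o1[cH:1][cH:2][cH:9][cH:3]1` are C1-C4 and C3-C6: both break, and no bond forms between atoms that were apart. The reactant is a bicycle in which C1 and C3 are the bridgeheads, joined by one oxygen atom and by two carbon bridges: C2 and C9, doubly bonded to each other, and C4 and C6, also doubly bonded to each other. C1 is bonded to C2 and C4, and C3 is bonded to C9 and C6. The carbons C1, C2, C9, C3, C6 and C4 form a six-membered ring, and the oxygen spans it across C1 and C3, closing two five-membered rings. C6 carries the aryl ring, with fluorine on both positions meta to C6, and C4 carries a hydrogen, so the two bonds that break differ as drawn: C1-C4 ends at the hydrogen-bearing carbon and C3-C6 at the aryl-bearing one. Once C1-C4 and C3-C6 are lost, C1, C2, C9 and C3 remain a chain closed by the oxygen, and this five-membered ring is the furan `[cH:9]1[cH:2][cH:1]o[cH:3]1`. C4 and C6 leave as the terminal alkyne `[CH:4]#[C:6]c1cc(F)cc(F)c1`, with the aryl ring on C6 and the hydrogen on C4. In a curved-arrow drawing, three electron pairs shift around the six-membered ring: the pair of C1-C4 goes to C1-C2, the pi pair of C2-C9 goes to C9-C3, and the pair of C3-C6 goes to C6-C4, which keeps its double bond as well. C1 and C3 are stereocentres in the reactant, and neither is one in the furan. One molecule becomes two, and both carbon-fluorine bonds and both carbon-oxygen bonds of the bridge stay in place. Each number in a solvent rests on single points at the gas-phase geometries, in electronic energy at B3LYP-D3(BJ)/def2-SVP, and is set against the gas phase; the barrier is counted from the minimum at the reactant end of the path; up to 0.5 kcal/mol counts as about the same. The calculation finds a barrier of 35.0 kcal/mol in the gas phase. In the conductor-like model acetonitrile raises the barrier by 0.9 kcal/mol and toluene raises it by 0.5 kcal/mol: the second counts as about the same as in the gas phase. In SMD acetonitrile raises the barrier by 1.3 kcal/mol and toluene raises it by 0.9 kcal/mol. For each solvent the two continuum models, the conductor-like one and SMD, give barriers within 0.5 kcal/mol of each other. By charge is meant the IAO charge. The labelled atoms are the bridgehead carbons C1 and C3, the bridge carbons C2 and C9, and the bridge carbons C4 and C6: at them C1-C4 and C3-C6 break, C1-C2 and C9-C3 rise to double bonds, C2-C9 drops to a single bond and C6-C4 rises to a triple bond. At the transition state the labelled atoms bear 0.11 e more charge, signs aside, than at the reactant end of the path. Of every 100 steps computed alike whose labelled atoms bear over 0.10 e more charge, signs aside, at the transition state, acetonitrile in the conductor-like model lowers the barrier in 62, leaves it about the same in 21 and raises it in 17: this step is one of the 17 with the higher barrier; in SMD acetonitrile raises this step's barrier.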